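Take `CC(=O)OC[C:3]1=[CH:7][C@@H:2](C)[N:8]=[N:6][CH2:4]1>>CC(=O)OC[C:3](/[CH:7]=[CH:2]/C)=[CH2:4].[N:8]#[N:6]`: C2-N8 and C4-N6 have to break, and nothing new has to join atoms that were apart. Everything else is a change along bonds already there. C2-C7 rises to a double bond and C3-C4 rises to a double bond, while C7-C3 drops to a single bond. N6-N8 rises to a triple bond.

Now read the reactant the way you read anything you plan to make. `CC(=O)OC[C:3]1=[CH:7][C@@H:2](C)[N:8]=[N:6][CH2:4]1` is a six-membered ring, and walking round it gives C3, C7, C2, N8, N6, C4 and back to C3. It holds two double bonds, one between C3 and C7 and one between N6 and N8. On one side these are separated by C2, on the other by C4. C2 carries a methyl group and one hydrogen, and it is the one stereocentre as drawn. C4 is a plain methylene. C3 carries the acetoxymethyl side chain, and the ester group in that chain takes part in none of the bond changes.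

Both bonds that break are carbon-nitrogen bonds, one at each end of the nitrogen pair, so the pair comes away as nitrogen gas, `N#N`. What stays behind is an open chain of four carbons, C4, C3, C7 and C2, with the methyl group on C2 and the side chain still on C3: the diene `C=C(/C=C/C)COC(C)=O`. Its double bonds sit at the two ends of that chain, the one at the methyl end is drawn trans, and the stereocentre is gone. The bookkeeping balances: leaving the ester aside, the reactant has two pi bonds, the products have four, and the two extra pairs come from the two broken sigma bonds. One molecule goes in and two come out.

How high is the barrier to this step?

Energies are electronic, at B3LYP-D3(BJ)/def2-SVP; the barrier is counted from the minimum at the reactant end of the path; each number in a solvent rests on single points at the gas-phase geometries and is set against the gas phase; 0.5 kcal/mol or less counts as about the same. In the calculation, this step has a barrier of 8.7 kcal/mol in the gas phase. For acetonitrile, the conductor-like model raises the barrier by 2.0 kcal/mol; SMD raises it by 2.5 kcal/mol. For toluene, the conductor-like model raises the barrier by 1.1 kcal/mol; SMD raises it by 1.3 kcal/mol. In the conductor-like model the barrier comes out 0.9 kcal/mol higher in acetonitrile than in toluene. By charge is meant the IAO charge. The labelled atoms are C2, C3, C4, C7, N6 and N8 of the ring as drawn: C2-N8 and C4-N6 break, C2-C7 and C3-C4 rise to double bonds, C7-C3 drops to a single bond, and N6-N8 rises to a triple bond. Signs aside, the labelled atoms bear about as much charge at the transition state as at the reactant end of the path. In every 100 steps computed alike whose labelled atoms bear about as much charge, signs aside, at the transition state, acetonitrile in the conductor-like model lowers the barrier in 48, raises it in 17 and leaves it about the same in 35: this step belongs to the 17 with the higher barrier; in SMD acetonitrile raises this step's barrier.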